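Note to self on the ring fragmentation `CC[C@@H:2]1[O:9][CH2:7][CH2:8][CH2:6]1>>CC[CH:2]=[O:9].[CH3:7][CH:8]=[CH2:6]`. The forecaster could see the drawn structures, the list of bonds that change, and the level and medium; it saw no number of the calculation.

What the drawing alone says: the reactant `CC[C@H:2]1[CH2:6][CH2:8][CH2:7][O:9]1` is a five-membered ring holding one oxygen, with an ethyl group on C2. One bond forms and three bonds break. C7-H8 forms, C8-H8 breaks, C2-C6 breaks and C7-O9 breaks. The products are `CC[CH:2]=[O:9]` and `[CH2:6]=[CH:8][CH3:7]`. The reacting atoms C2, O9, C7, H8, C8 and C6 make up a ring of six at the transition state.

Now the forecast. The forecaster reasoned that two single bonds break in one step against the compensating new bonds, so the barrier should be high. It thought the ethyl group on C2 would take something off that barrier without changing the distorted nature of the transition state. The forecaster judged that the barrier would be the usual one for thermal fragmentations of saturated ethers. On geometry, the forecaster reasoned that C2-C6 would be the weaker and more stretched of the two breaking heavy-atom bonds, while C7-O9 was expected to be less stretched. The forecaster pictured both bonds as partly broken with the hydrogen transfer incomplete, so it guessed a central transition state.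

Then the calculation, geometry to begin with. In the ring, the calculation gives C2-C6 at 1.54 Å in the reactant as the data set optimised it and C7-O9 at 1.43 Å. The saddle point shows 1.36 Å for C7-H8 and 1.35 Å for C8-H8 and 1.90 Å for C2-C6 and 2.26 Å for C7-O9 at the transition state. It carries a single imaginary frequency of 1273i cm-1.

For how far the bonds have changed I need a definition: bond orders are Wiberg bond orders in the IAO basis and charges are IAO charges, at B3LYP-D3(BJ)/def2-SVP on the data set's geometries. On the two heavy-atom bonds: C2-C6 has made 43% of its change in bond order at the transition state, and C7-O9 has made 73% of its change in bond order. Comparing these two: at the transition state, C7-O9 is further along than C2-C6. Over all four bonds, on average the four forming and breaking bonds stand at 54% of their change in bond order at the transition state. The calculation also gives a synchronicity of 0.88 at the transition state.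

The energies come next, and the convention is this: energies are given in electronic energy at B97-D3/def2-mSVP in the gas phase, unless something else is named, and a barrier is counted from the reactant as the data set optimised it. The energies at B97-D3/def2-mSVP are those of the data set of Grambow, Pattanaik and Green; the set checked that the motion of the imaginary mode fits the bonds that change and reports no path followed down from the saddle point; bond orders, charges and any energy named at B3LYP-D3(BJ)/def2-SVP are ours, on the data set's geometries. The calculation gives an 83.4 kcal/mol barrier in electronic energy at B97-D3/def2-mSVP in the gas phase (above the reactant as the data set optimised it). Between the two sides it gives a reaction energy of 15.4 kcal/mol in electronic energy at B97-D3/def2-mSVP in the gas phase (between the two sides as the data set optimised them). For the back reaction it gives a reverse barrier of 68.0 kcal/mol in electronic energy at B97-D3/def2-mSVP in the gas phase (above the products as the data set optimised them together, as one complex).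

Verdicts, item by item. On the barrier: the blind forecast of 67.0 kcal/mol for the barrier in electronic energy at B97-D3/def2-mSVP in the gas phase (above the reactant as the data set optimised it) came out 16.4 kcal/mol too low. On the carbon-carbon bond: the blind forecast of 2.20 Å for C2-C6 at the transition state came out 0.30 Å too long. On the carbon-oxygen bond: the forecast of 2.00 Å for C7-O9 came out 0.26 Å too short. On the position of the saddle point: the blind forecast that the transition state would be central holds: the saddle point is central.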